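How far does the barrier of this step differ between two kinds of calculation on one set of geometries, and what should I allow for on a next step of its kind?

Start with the groups that sit at the reacting atoms, as drawn in `CC(=O)O[C:9](=[CH2:1])[CH-:6][N+:5]#[C:2]C>>CC(=O)O[C:9]1=[CH:6][N:5]=[C:2](C)[CH2:1]1`. The step drawn here, read from left to right, is a 1,5-electrocyclisation of a C-vinyl nitrile ylide.

In the reactant, C9 carries an acetoxy group, attached through the ester's single-bonded oxygen, and it is joined by a double bond to C1, a methylene end with two hydrogens. C9 is also bonded to C6, a carbon that bears one hydrogen and the formal negative charge. C6 is bonded to N5, which bears the formal positive charge, and N5 is joined by a triple bond to C2. Beyond N5, the only group on C2 is a methyl group. Read along the chain, the atoms run C1, C9, C6, N5, C2, with C1 and C2 at its two ends. The acetoxy group stands on an inner atom of that chain, and the methyl group stands on one of its ends.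

Now compare the two sides of the drawing. A new bond, C2-C1, forms between the two ends of the chain. C9-C1 drops to a single bond, and C6-C9 rises to a double bond. C2-N5, drawn as a triple bond on the left, is drawn as a double bond on the right. In this step one bond forms and none breaks. What is new in the product, `CC(=O)O[C:9]1=[CH:6][N:5]=[C:2](C)[CH2:1]1`, is a five-membered ring holding one nitrogen and no formal charges, with C1 as its methylene member.

Barriers from the reactant at its lowest located minimum, in electronic energy, in the gas phase, on geometries optimised at B3LYP-D3(BJ)/def2-SVP. Between B3LYP/def2-SVP and B3LYP-D3(BJ)/def2-SVP this step's barrier moves by -0.5 kcal/mol: from 14.5 kcal/mol to 14.0 kcal/mol. That move has a median of -0.8 kcal/mol in its class (66 steps computed alike) and runs from -1.5 kcal/mol to -0.2 kcal/mol in eight of ten: this step lies inside that span. The barrier at B3LYP/def2-SVP with the class's median added came within 0.7 kcal/mol of the barrier at B3LYP-D3(BJ)/def2-SVP in eight of ten or more of these steps: allow for as much on a next step of the class. For this step the sum is 13.7 kcal/mol and the barrier at B3LYP-D3(BJ)/def2-SVP 14.0 kcal/mol: 0.3 kcal/mol apart, within the allowance; taken as it is, the barrier at B3LYP/def2-SVP misses that at B3LYP-D3(BJ)/def2-SVP by 0.5 kcal/mol; this step is itself among the 66 steps counted.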